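What does the step `[CH:9]#[N+:1][CH2-:5].C/[CH:4]=[N:2]/C>>C[C@H:4]1[CH:9]=[N:1][CH2:5][N:2]1C` make, which bonds change, and how high is its barrier? In `[CH:9]#[N+:1][CH2-:5]`, C9 is a terminal carbon that bears one hydrogen and is triply bonded to N1, which carries the formal positive charge; C5 is a methylene end on N1 and carries the formal negative charge. In `C/[CH:4]=[N:2]/C`, C4 bears a methyl group and one hydrogen, and N2, doubly bonded to C4, bears a methyl group. The step drawn here, read from left to right, is a 1,3-dipolar cycloaddition of a nitrile ylide to an imine. Two bonds form: C9-C4 joins the terminal carbon to the imine carbon, and C5-N2 joins the methylene end to the imine nitrogen. C4-N2 drops to a single bond. The product `C[C@H:4]1[CH:9]=[N:1][CH2:5][N:2]1C` carries no formal charge and holds a new five-membered ring, in which C9 bears a double bond to N1 and C4 is a stereocentre. One level throughout, B3LYP-D3(BJ)/def2-SVP, gas phase, geometries and harmonic frequencies included; in this class two molecules meet at the saddle point; each barrier is taken from the separated molecules. A barrier with zero-point energy is the electronic barrier plus the change in the energy that vibrations retain at absolute zero. In electronic energy the barrier is 5.9 kcal/mol, with zero-point energy 7.8 kcal/mol: this step's correction comes to +1.9 kcal/mol. Four in five of 30 counted steps of the class show a correction from +1.3 kcal/mol to +2.0 kcal/mol, median +1.7 kcal/mol; this step's correction lies inside that range. For a further step of the class: its electronic barrier plus 1.7 kcal/mol, margin 0.4 kcal/mol: enough in at least four of five counted steps. For this step the sum is 7.6 kcal/mol, the computed barrier 7.8 kcal/mol: a gap of 0.2 kcal/mol, inside the margin.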